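`CNC[CH:8](C)[C:5]#[N:2]`

Let us start with the bonds. C8-C5 breaks, and C8-N2 forms. That is the whole list, and we can write it as `CNC[CH:8](C)[C:5]#[N:2]>>CNC[CH:8](C)[N+:2]#[C-:5]`. On the left of the arrow we have `CNC[CH:8](C)[C:5]#[N:2]`, where the cyano group hangs on C8 through its carbon, C5. On the right we have `CNC[CH:8](C)[N+:2]#[C-:5]`, where the same two atoms are still triply bonded to each other as drawn, but now the nitrogen holds on to C8, carries a formal positive charge, and C5 sits at the end with a formal negative charge. C8 keeps its hydrogen, its methyl group and the methylene that leads on to the methylamino group; none of those bonds is on our list. So the two-atom unit has to turn round on C8, and nothing else in the skeleton is asked to change.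

What do we want to know? How high is the saddle point for this turn, and how does the answer depend on the level at which we ask? The saddle point and the minima on both sides of it were optimised at B3LYP-D3(BJ)/def2-SVP; each of the other levels is a single point on those structures. Before we write any energy on the board, we fix our convention: barriers are counted from the minimum at the reactant end of the path; unless something else is named they are given in electronic energy, in the gas phase, at B3LYP-D3(BJ)/def2-SVP.

Now the barriers, taking the geometry's own level as the start, then the same level stripped of its dispersion term, then the remaining one. For our cyano turn, the barrier in electronic energy above the minimum at the reactant end of the path in the gas phase, always with the saddle point and the minima on both sides as optimised at B3LYP-D3(BJ)/def2-SVP, comes to 60.2 kcal/mol at B3LYP-D3(BJ)/def2-SVP, 60.6 kcal/mol at B3LYP/def2-SVP and 55.5 kcal/mol at ωB97M-V/def2-TZVP.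

What about the two ends of the path? At the geometry's own level the calculation finds a 17.9 kcal/mol reaction energy in electronic energy between the minima at the two ends of the path at B3LYP-D3(BJ)/def2-SVP in the gas phase. With the dispersion term left out we get an 18.2 kcal/mol reaction energy in electronic energy between the minima at the two ends of the path at B3LYP/def2-SVP//B3LYP-D3(BJ)/def2-SVP in the gas phase. The third level yields an 18.5 kcal/mol reaction energy in electronic energy between the minima at the two ends of the path at ωB97M-V/def2-TZVP//B3LYP-D3(BJ)/def2-SVP in the gas phase.

That leaves the shifts in the barrier, in the same order of levels. As for the dispersion term, at B3LYP-D3(BJ)/def2-SVP, in electronic energy, the D3(BJ) dispersion term moves the barrier, counted from the minimum at the reactant end of the path, by 0.4 kcal/mol, which counts as about the same. And for the last level on our board, set against B3LYP-D3(BJ)/def2-SVP, ωB97M-V/def2-TZVP//B3LYP-D3(BJ)/def2-SVP lowers the barrier, counted from the minimum at the reactant end of the path, by 4.7 kcal/mol, both in electronic energy in the gas phase.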